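What could the forecaster see, and what could it not? The forecaster could see the structures, the bonds that change, the level and the medium, and it could see no number of the calculation. Everything starts from the drawing, `CC(=O)O[C:9](CCC/[CH:6]=[CH:2]/[CH:8]=[CH2:7])=[CH2:1]>>CC(=O)O[C@@:9]12CCC[C@@H:6]1[CH:2]=[CH:8][CH2:7][CH2:1]2`. As drawn, from left to right, this step is an intramolecular Diels-Alder reaction.

What does the drawing settle? The reactant holds three carbon-carbon double bonds. C2-C6 and C7-C8 are joined through C8-C2, and C1-C9 stands apart. C9 carries the oxygen of the ester group, and three saturated carbons tie C9 to C6. Two new bonds form, C7-C1 and C6-C9. C8-C2 rises to a double bond, while C2-C6, C7-C8 and C1-C9 drop to single bonds. The product as drawn holds a six-membered ring fused to a five-membered ring.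

The drawing leaves the heights and distances open, and those are what the forecaster had to estimate. The forecaster reasoned that neither the diene nor the alkene was strongly activated. The forecaster judged the oxygen donor on the alkene, set against a neutral diene, a mild mismatch. The forecaster reasoned that this should push the barrier up somewhat, and that the tether should win part of it back by holding the reacting ends near one another. For the two new bonds, two effects were expected to compete. The forecaster reasoned that the short tether should advance C6-C9. The forecaster argued that the oxygen on C9 would send C1 toward C7, and that substitution at C9 would delay bonding there. The forecaster concluded that the oxygen effect should dominate, with C7-C1 expected to be the shorter bond. The forecaster expected a central transition state.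

Before any energy can be weighed, its terms must be fixed: the level is ωB97M-V/def2-TZVP//B3LYP-D3(BJ)/def2-SVP in the gas phase and the energies are given in electronic energy, unless something else is named; a barrier is counted from the minimum at the reactant end of the path. How high is the climb? The calculation gives a barrier in electronic energy above the minimum at the reactant end of the path at ωB97M-V/def2-TZVP//B3LYP-D3(BJ)/def2-SVP in the gas phase that comes to 24.4 kcal/mol. The blind forecast of 24.0 kcal/mol for the barrier in electronic energy above the minimum at the reactant end of the path at ωB97M-V/def2-TZVP//B3LYP-D3(BJ)/def2-SVP in the gas phase came out 0.4 kcal/mol too low, which counts as a hit. And what lies at the other end of the path? There stands a reaction energy of -42.4 kcal/mol in electronic energy between the minima at the two ends of the path at ωB97M-V/def2-TZVP//B3LYP-D3(BJ)/def2-SVP in the gas phase.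

Does the path pause at an intermediate on the way? The path runs in one stage, through a saddle point with a single imaginary frequency of 490i cm-1. What does that frequency move? Of the stretching of the two forming bonds in the imaginary mode, C7-C1 makes up 63%.

Next comes the geometry of the saddle point. The optimised structure has C7-C1 measuring 2.15 Å at the transition state. The forecast of 2.12 Å for C7-C1 came out 0.03 Å too short, which counts as a hit. For comparison, the path ends with C7-C1 measuring 1.53 Å at the product end of the path. The second new bond appears as C6-C9 measuring 2.35 Å at the transition state. The forecast of 2.35 Å for C6-C9 came out exactly right, which counts as a hit. Its counterpart in the product is C6-C9 measuring 1.55 Å at the product end of the path.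

What do distances leave open? The state of each bond needs a second measure. By bond order is meant the Wiberg bond order in the IAO basis, by charge the IAO charge, at B3LYP-D3(BJ)/def2-SVP. The two new bonds stand at a bond order of 0.42 for C7-C1 at the transition state and a bond order of 0.29 for C6-C9. The three bonds drawn double stand at a bond order of 1.47 for C7-C8, a bond order of 1.52 for C2-C6 and a bond order of 1.49 for C1-C9. The bond joining the two alkene units of the diene comes to a bond order of 1.38 for C8-C2.

How far along the path does that place the saddle point? C7-C1 has made 41% of its change in bond order, and C6-C9 has made 30% of its change in bond order. On average the two forming bonds stand at 36% of their change in bond order. The calculation adds a synchronicity of 0.84 at the transition state. The blind forecast that the transition state would be central does not hold: the transition state is early.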